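Bonds to track in `Fc1ccccc1[C@@H:7]1[CH2:9][C:6](c2ccccc2)=[N:1]1>>Fc1ccccc1/[CH:7]=[N:1]/[C:6](c1ccccc1)=[CH2:9]`: C9-C7 breaks, C9-C6 rises to a double bond, N1-C7 rises to a double bond, and C6-N1 drops to a single bond. One bond breaks and nothing new gets connected, so this is a ring opening with the double bonds reshuffled.

The reactant `Fc1ccccc1[C@@H:7]1[CH2:9][C:6](c2ccccc2)=[N:1]1` is a four-membered ring holding one nitrogen and three carbons. Going round it: N1 is double-bonded to C6, C6 carries the phenyl ring and is joined to the methylene carbon C9, C9 is joined to C7, and C7 carries the fluorophenyl group, one hydrogen and the single bond back to N1. The fluorine stands ortho to the link to C7.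

Electron bookkeeping, formally: two pairs have to change place. The pair of C9-C7 ends up as the second bond of C9-C6, and the second pair of C6-N1 ends up as the second bond of N1-C7.

The substituents stay put: both aromatic rings remain on their carbons, C9 keeps its two hydrogens and C7 keeps its one. C9 ends as a terminal methylene group, so the product `[CH2:9]=[C:6](/[N:1]=[CH:7]/c1ccccc1F)c1ccccc1` is an open chain C9, C6, N1, C7, with the nitrogen inside the chain and a double bond at each end. C6-N1 is the single bond in the middle.

Note the stereochemistry too. C7 carries four different groups in the reactant, which makes it a stereocentre; in the product it is a doubly bonded carbon with three neighbours, so the stereocentre is gone, and the drawing fixes N1-C7 with the fluorophenyl group and C6 trans.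

So how high is the pass from this ring to this chain?

Energies are electronic, at B3LYP-D3(BJ)/def2-SVP; the barrier is counted from the minimum at the reactant end of the path; each number in a solvent rests on single points at the gas-phase geometries and is set against the gas phase; 0.5 kcal/mol or less counts as about the same.

The calculation finds a barrier of 27.8 kcal/mol in the gas phase for this ring opening.

With the conductor-like model, acetonitrile raises the barrier by 0.3 kcal/mol; toluene raises it by 0.2 kcal/mol: both count as about the same as in the gas phase.

With SMD, acetonitrile raises the barrier by 1.2 kcal/mol; toluene raises it by 0.9 kcal/mol.

Between the conductor-like model and SMD the barrier differs most for acetonitrile: by 0.9 kcal/mol, SMD's being the higher.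

The charges are IAO charges.

The labelled atoms are the ring nitrogen N1, the ring carbon C6 bearing the phenyl group, the ring methylene carbon C9 and the ring carbon C7 bearing the fluorophenyl group; at them C9-C7 breaks, C9-C6 rises to a double bond, N1-C7 rises to a double bond, and C6-N1 drops to a single bond.

At the transition state the labelled atoms bear about as much charge, signs aside, as at the reactant end of the path.

In every 100 steps computed alike whose labelled atoms bear about as much charge, signs aside, at the transition state, acetonitrile in the conductor-like model lowers the barrier in 46, raises it in 18 and leaves it about the same in 36: this step belongs to the 36 with about the same barrier; in SMD acetonitrile raises this step's barrier.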